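A: Start from the reactant, `[H]/N=[N+:3](/[C:6]([NH-:7])=[CH2:8])[CH3:2]`. N3 carries a formal positive charge and three partners: the methyl carbon C2, the carbon C6 and the outer nitrogen, which holds a hydrogen. C6 in turn bears the anionic nitrogen N7 and the methylene end C8.

B: So the plus and the minus sit two bonds apart, with C6 between them. And the product?

A: `[H]/N=[N:3]/[C:6](=[CH2:8])[NH:7][CH3:2]`. The methyl group now sits on N7, and both formal charges are gone. C2-N3 breaks and C2-N7 forms, in the same step. The methyl carbon passes from one nitrogen on C6 to the other.

B: The skeleton beyond that stays as drawn?

A: Yes. The nitrogen-nitrogen double bond and the methylene end are drawn the same on both sides.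

B: Then the conventions, please.

A: For everything that comes now, the level is B3LYP-D3(BJ)/def2-SVP in the gas phase and the energies are given in electronic energy, unless something else is named; a barrier is counted from the minimum at the reactant end of the path. The saddle point and the minima on both sides were optimised there; the other two levels are single points on those geometries.

B: Two questions, then. What does leaving out the dispersion term do to this barrier? And what does the step to the other level, with its other basis set, do to it?

A: For the former, in electronic energy in the gas phase, the change from B3LYP-D3(BJ)/def2-SVP to B3LYP/def2-SVP//B3LYP-D3(BJ)/def2-SVP moves the barrier, counted from the minimum at the reactant end of the path, by 0.1 kcal/mol, which counts as about the same.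

B: And the latter?

A: There, in electronic energy in the gas phase, the change from B3LYP-D3(BJ)/def2-SVP to M06-2X/def2-TZVP//B3LYP-D3(BJ)/def2-SVP raises the barrier, counted from the minimum at the reactant end of the path, by 4.0 kcal/mol.

B: How high is the methyl shift itself, level by level?

A: Taken in that order of levels, on the geometries optimised at B3LYP-D3(BJ)/def2-SVP, the saddle point's and those of the minima on both sides, the barrier in electronic energy above the minimum at the reactant end of the path in the gas phase comes to 40.9 kcal/mol at B3LYP-D3(BJ)/def2-SVP, 40.9 kcal/mol at B3LYP/def2-SVP and 44.9 kcal/mol at M06-2X/def2-TZVP.

B: What lies at the product end, once the charges are gone?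

A: At the geometry's own level the step has a -37.5 kcal/mol reaction energy in electronic energy between the minima at the two ends of the path at B3LYP-D3(BJ)/def2-SVP in the gas phase. The single points that come next yield a -38.2 kcal/mol reaction energy in electronic energy between the minima at the two ends of the path at B3LYP/def2-SVP//B3LYP-D3(BJ)/def2-SVP in the gas phase.

B: And the remaining level?

A: Its single points put the methyl shift at a -40.3 kcal/mol reaction energy in electronic energy between the minima at the two ends of the path at M06-2X/def2-TZVP//B3LYP-D3(BJ)/def2-SVP in the gas phase.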